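The case under discussion pairs the first reaction, `C[O:8][N:13]=O.N[CH:9]=[O:6]>>C[O:8][CH:9](N)[O:6][N:13]=O`, with the second reaction, `C/[N:4]=[N:2]/[C-:12]=[NH2+].[CH4:11]>>C[N:4](/[N:2]=[CH:12]/N)[CH3:11]`.

The first reaction takes methyl nitrite, `C[O:8][N:13]=O`, and formamide, `N[CH:9]=[O:6]`. In methyl nitrite a methyl group sits on O8, and O8 is bonded to N13, which carries a terminal oxygen through a double bond. In formamide C9 bears an amino group, a hydrogen and the doubly bonded O6. The bonds to hydrogen in this reaction sit on the methyl group, on the amino group and on C9, and none of them appears among the bonds that change. Four bonds do change. O8-C9 forms, joining the methoxy oxygen of the nitrite to the formamide carbon. N13-O6 forms, joining the nitrite nitrogen to the formamide oxygen. O8-N13 breaks. C9-O6 drops to a single bond. In the calculation the reacting atoms make up a ring of four atoms at the saddle point, with O8, C9, O6 and N13 in turn round it. The product is `C[O:8][CH:9](N)[O:6][N:13]=O`. Its carbon C9 carries O8, O6, the amino group and its hydrogen, and O6 now bears N13 with its terminal oxygen. The methyl group stays on O8 throughout. What has moved is the nitrogen with its terminal oxygen, which has passed from O8 to O6.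

The level is ωB97M-V/def2-TZVP on geometries from B3LYP-D3(BJ)/def2-SVP in the gas phase throughout; each barrier is counted from the separated molecules. Zero-point and thermal terms come from a frequency calculation at B3LYP-D3(BJ)/def2-SVP, at 298.15 K. From electronic energy to free energy, the first reaction's barrier in kcal/mol reads 36.8 (electronic energy), 37.8 (zero-point energy added), 37.2 (enthalpy), 49.4 (free energy, harmonic, 1 atm), 47.8 (free energy, low modes after Grimme, 1 M).

The second reaction takes methane, `[CH4:11]`, and a chain with formal charges, `C/[N:4]=[N:2]/[C-:12]=[NH2+]`. Along the chain a methyl group sits on N4, N4 is double-bonded to N2, and N2 is attached to C12. C12 carries a formal negative charge and a double bond to a terminal nitrogen, which bears a formal positive charge and its hydrogens. The bonds to hydrogen sit on the methyl group of the chain, on the terminal nitrogen and on the methane carbon C11, where H11 is among them. C12-H11 forms, taking H11 onto the carbon of the chain. C11-N4 forms, taking the methane carbon onto the nitrogen that already bears a methyl group. C11-H11 breaks. N4-N2 drops to a single bond. The product is `C[N:4](/[N:2]=[CH:12]/N)[CH3:11]`, and its drawing carries no formal charges. N4 now bears two methyl groups, one of them built on C11, and keeps its link to N2. C12 carries the former H11, an amino group and a double bond to N2. The terminal nitrogen keeps its hydrogens and ends as that amino group.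

From electronic energy to free energy, the second reaction's barrier in kcal/mol reads 39.2 (electronic energy), 38.9 (zero-point energy added), 37.5 (enthalpy), 48.7 (free energy, harmonic, 1 atm), 46.5 (free energy, low modes after Grimme, 1 M). From 1 atm to 1 M both free-energy barriers fall by 1.9 kcal/mol at 298.15 K (RT ln 24.46): in each reaction two molecules become one saddle point. What is left of the last step once the standard state is set aside, about +0.3 in the first reaction and about -0.2 kcal/mol in the second, is the low modes' treatment after Grimme.

In each drawing two bonds form and one bond breaks; one further bond drops to a single bond in the first, while in the second N4-N2 and the bond from C12 to the terminal nitrogen drop to single bonds and N2-C12 rises to a double bond. In the first reaction each new bond joins a heavy atom of methyl nitrite to a heavy atom of formamide; in the second reaction each new bond likewise joins an atom of methane to an atom of the chain. The bond that breaks lies inside methyl nitrite in the first reaction and inside methane in the second reaction. The atoms at the changing bonds are carbon, nitrogen and oxygen in the first reaction, and carbon, nitrogen and hydrogen in the second reaction. The drawings part in further ways too: oxygen appears in the first reaction alone, and formal charges appear in the second reaction alone. A nitrogen-nitrogen link runs through the second reaction from start to end. Side by side, in the second reaction a hydrogen is among the atoms whose bonds form or break, in the first reaction none is; both start from two molecules and end as one; the two are paired because their electronic barriers lie within 5.0 kcal/mol, their heavy atoms within three, they share no molecule and are not of one class.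

In electronic energy the second reaction's barrier is the higher by 2.4 kcal/mol; in free energy (low modes after Grimme, 1 M) the first reaction's is, by 1.3 kcal/mol: the order has turned round. Step by step, the first reaction's barrier less the second's changes by +1.3 with zero-point energy, by +0.8 on the way to enthalpy, by +1.0 on the way to free energy and by +0.6 kcal/mol in the last step; a plus raises the first reaction's barrier against the second's. The largest of the four parts is that of zero-point energy; that step leads in 57 of every 100 pairs of this kind (a hydrogen at the changing bonds in one reaction alone; both from two molecules to one) chosen as this one is, computed alike, in which one step leads at all. Adding zero-point energy moves the second reaction's barrier by -0.3 and the first reaction's by +1.0 kcal/mol: the second reaction's step is the lower.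

C11-H11, a bond that breaks in the second reaction, sits in methane, on the carbon that ends up bonded to N4. As drawn, the first reaction starts with six bonds to hydrogen, the second with nine. The first reaction has six modes above 2,500 cm-1 in the two separate molecules and six at the saddle point; the second has nine and eight; in both the first count equals the number of bonds to hydrogen atoms; in the second reaction one bond to hydrogen breaks, C11-H11, and one such mode is missing at the saddle point; in the first reaction none breaks and none is missing. The first reaction's zero-point step has -0.4 from the modes above 2,500 cm-1 and +1.4 kcal/mol from all other modes together, the second's -4.4 and +4.1 kcal/mol: the part of the modes above 2,500 cm-1 is the lower in the second reaction. In the second reaction all other modes together give back about what the modes above 2,500 cm-1 take. In this pair, as in 67 of 100 of its kind, the lower zero-point step is that of the reaction with a hydrogen among the atoms whose bonds form or break; here every pair of the kind is counted, whichever step leads, and only the two zero-point steps are compared.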